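The reactant `NC(=O)/[CH:8]=[CH:9]/[CH2:5][O:1][C:3]#[N:4]` holds a carbon-carbon double bond between C8 and C9, drawn trans. C8 carries a primary amide group and one hydrogen, and C9 carries one hydrogen and the methylene carbon C5. C5 is bonded to O1 of the cyanate group, where O1 is singly bonded to C3 and C3 is triply bonded to the terminal nitrogen N4. The other side of the arrow is `NC(=O)[C@@H:8]([N:4]=[C:3]=[O:1])[CH:9]=[CH2:5]`. As drawn, from left to right, this step is a [3,3]-sigmatropic rearrangement of an allylic cyanate or thiocyanate to an isocyanate or isothiocyanate.

Six atoms take part: O1, C3, N4, C8, C9 and C5. One bond forms and one breaks. N4-C8 forms, joining the terminal nitrogen of the cyanate group to the carbon that bears the amide group. O1-C5 breaks, which detaches the oxygen from the methylene carbon. The remaining four bonds change in order alone. C3-O1 rises to a double bond, and N4-C3 drops from the triple bond as drawn to a double bond. C5-C9 rises to a double bond, and C9-C8 drops to a single bond. No hydrogen moves, and the amide group stays on C8. The three atoms O1, C3 and N4 remain linked in the same sequence, while their point of attachment passes from C5 at one end of the allyl unit to C8 at the other. In the calculation, the amide carbonyl group is s-cis to the reacting C8-C9 double bond at the saddle point, and there the reacting atoms form a ring of six atoms. In the product, C8 bears the isocyanate nitrogen, the amide group, a hydrogen and a vinyl group, four different substituents that make it a stereocentre, and C5 is a terminal methylene carbon of the new alkene.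

The geometries come from B3LYP-D3(BJ)/def2-SVP; the barriers, electronic energies in the gas phase, count from the reactant at its lowest located minimum. -1.7 kcal/mol: by so much this step's barrier moves from B3LYP-D3(BJ)/def2-SVP, 12.1 kcal/mol, to B3LYP-D3(BJ)/def2-TZVP, 10.4 kcal/mol. For that change the class's median is -2.1 kcal/mol over 165 steps computed alike; eight of ten lie between -2.6 kcal/mol and -0.8 kcal/mol; this step lies inside that span. For a next step of this class computed alike: add the class's median to the barrier at B3LYP-D3(BJ)/def2-SVP and allow for 1.3 kcal/mol: in eight of ten or more of these steps the sum lay that near the barrier at B3LYP-D3(BJ)/def2-TZVP. This step's own sum, 10.0 kcal/mol, misses its barrier at B3LYP-D3(BJ)/def2-TZVP by 0.4 kcal/mol: within the allowance; with nothing added the two barriers lie 1.7 kcal/mol apart; this step is one of the 165 steps counted.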